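Bonds made and broken in `CC(=O)O[C@@H:6]1[C:1](=O)[CH:5]=[C:8]1C>>CC(=O)O/[CH:6]=[C:8](/C)[CH:5]=[C:1]=O`: C1-C6 breaks, and no new bond forms anywhere. Everything else is a reshuffling of bond order among the same carbons. C1-C5 rises to a double bond. C8-C6 rises to a double bond. C5-C8 drops to a single bond.

Now the reactant, atom by atom, for later me. It is a cyclobutenone: a four-membered ring of C6, C1, C5 and C8. C1 is the ketone carbon. C5 carries one hydrogen and is double-bonded to C8, and C8 carries the methyl group. C6 carries one hydrogen and the acetate oxygen, and it is the one stereocentre as drawn.

Cut C1-C6 and the ring is gone, leaving an open chain that runs C6, C8, C5, C1. Walk the three carbon-carbon links in that order: in the reactant they read single, double, single, and in the product they read double, single, double. C1 ends up with double bonds to C5 and to its own oxygen, which makes that end of the chain a ketene. C6 and C8 are now the alkene, bearing the acetate oxygen and the methyl group, and C6 has stopped being a stereocentre. Every hydrogen stays on its carbon, and the acetate ester is untouched, so the product is an isomer of the reactant: one molecule in, one molecule out. The question now is how high the saddle point between these two structures lies.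

Energies are electronic, at B3LYP-D3(BJ)/def2-SVP; the barrier is counted from the minimum at the reactant end of the path; each number in a solvent rests on single points at the gas-phase geometries and is set against the gas phase; 0.5 kcal/mol or less counts as about the same. For this ring opening the calculation gives a barrier of 33.7 kcal/mol in the gas phase. C1-C6 is the one bond broken in this step. In acetonitrile the conductor-like model raises the barrier by 1.0 kcal/mol and SMD raises it by 1.5 kcal/mol. In toluene the conductor-like model raises the barrier by 0.6 kcal/mol and SMD raises it by 1.2 kcal/mol. In the conductor-like model the barrier comes out about the same in acetonitrile and in toluene: 0.4 kcal/mol apart. C6 keeps the acetate oxygen on both sides of the arrow. Charges are IAO charges. The labelled atoms are the carbons C1, C5, C6 and C8 of the drawn ring, and the bonds that change at them are C1-C6, C1-C5, C8-C6 and C5-C8. The labelled atoms bear 0.16 e more charge, whatever its sign, at the transition state than at the reactant end of the path. Of every 100 steps computed alike whose labelled atoms bear over 0.10 e more charge, signs aside, at the transition state, acetonitrile in the conductor-like model lowers the barrier in 71, leaves it about the same in 20 and raises it in 9: this step is one of the 9 with the higher barrier; in SMD acetonitrile raises this step's barrier.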